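Start with what is drawn, before you think about any energy. In `CC[C:6]#[N+:3][N-:9]C` you have a chain of three reacting atoms: C6, N3 and N9. An ethyl group sits on C6, a methyl group sits on N9, and N3 carries no group at all. N3 has the formal positive charge and N9 the formal negative one. In the alkyne `C1CC1[C:1]#[CH:5]` the triple bond joins C1 and C5. A cyclopropyl group sits on C1, and C5 carries a hydrogen.

What can these two molecules do? The chain ends in C6 and N9, the triple bond ends in C1 and C5, and you can pair those ends in two ways. Here is the first: `CC[C:6]#[N+:3][N-:9]C.C1CC1[C:1]#[CH:5]>>CC[c:6]1[n:3][n:9](C)[cH:5][c:1]1C1CC1`. C6-C1 forms and N9-C5 forms, giving `CCc1nn(C)cc1C1CC1`. This is the substituted carbon at carbon path. Here is the second: `CC[C:6]#[N+:3][N-:9]C.C1CC1[C:1]#[CH:5]>>CC[c:6]1[n:3][n:9](C)[c:1](C2CC2)[cH:5]1`. C6-C5 forms and N9-C1 forms, giving `CC[c:6]1[cH:5][c:1](C2CC2)[n:9](C)[n:3]1`. This is the substituted carbon at nitrogen path. Both products hold a five-membered ring of the same atoms: C6, N3, N9, C1 and C5.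

Which pairing would you bet on? A forecaster reasoned from the structures alone. The forecaster reasoned that the filled orbital of the dipole would meet the empty orbital of the alkyne. It reasoned that the filled orbital would be concentrated on C6 and that the cyclopropyl group would put the larger lobe of the empty orbital on C5. The forecaster argued that the best match would pair C6 with C5 and N9 with C1. It also argued that the ethyl group on C6 would get in the way of the cyclopropyl group on C1. The forecaster expected that the substituted carbon at nitrogen path would have the lower barrier.

Now the energies. Here the level is ωB97M-V/def2-TZVP//B3LYP-D3(BJ)/def2-SVP in the gas phase, energies are told in electronic energy and a barrier is measured from the separated molecules, save where something else is named. The blind forecast that the substituted carbon at nitrogen path would have the lower barrier does not hold: the barrier in electronic energy above the separated molecules at ωB97M-V/def2-TZVP//B3LYP-D3(BJ)/def2-SVP in the gas phase on the substituted carbon at carbon path, 8.4 kcal/mol, and that on the substituted carbon at nitrogen path, 7.6 kcal/mol, are about the same.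

How far apart are the two? The barrier in electronic energy above the separated molecules at ωB97M-V/def2-TZVP//B3LYP-D3(BJ)/def2-SVP in the gas phase of the substituted carbon at nitrogen path and that of the substituted carbon at carbon path lie 0.8 kcal/mol apart, which counts as about the same. The substituted carbon at nitrogen path and the substituted carbon at carbon path lie too close to name a winner.

What do the two transition states look like? Charges are IAO charges and bond orders are Wiberg bond orders in the IAO basis, at B3LYP-D3(BJ)/def2-SVP. The transition state is early in both paths. Take the first pairing. At the transition state of the substituted carbon at carbon path, C6-C1 and N9-C5 are about equally far along, and the optimised structure comes with a synchronicity of 0.95 at the transition state of the substituted carbon at carbon path. Now the second pairing. At the transition state of the substituted carbon at nitrogen path, C6-C5 and N9-C1 are about equally far along, and the calculation assigns it a synchronicity of 0.90 at the transition state of the substituted carbon at nitrogen path.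

What about the chain ends? The two paths are about the same in the mean share of their change in bond order that the two forming bonds have made, the charge on C6 and the charge on N9, all at the transition state.

Where do the paths part, then? Look at the alkyne carbons. The calculation places on the terminal carbon a charge of -0.23 e on C5 at the transition state of the substituted carbon at carbon path, beside a charge of -0.27 e on C5 at the transition state of the substituted carbon at nitrogen path. The cyclopropyl-bearing carbon has a charge of -0.06 e on C1 at the transition state of the substituted carbon at carbon path, beside a charge of -0.03 e on C1 at the transition state of the substituted carbon at nitrogen path.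

And the two products? The reaction energy in electronic energy between the separate, relaxed molecules of the two sides at ωB97M-V/def2-TZVP//B3LYP-D3(BJ)/def2-SVP in the gas phase on the substituted carbon at nitrogen path, -113.2 kcal/mol, is lower than that on the substituted carbon at carbon path, -111.6 kcal/mol.

One comparison of the barriers remains. The barrier in electronic energy above the separated molecules at B3LYP-D3(BJ)/def2-SVP in the gas phase on the substituted carbon at carbon path, 5.3 kcal/mol, and that on the substituted carbon at nitrogen path, 4.3 kcal/mol, are about the same.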